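`C[Si:6](C)(C)[C@@H:1]1[CH:3]=[CH:2][C:5](C(F)F)=[CH:7]1`

The trimethylsilyl group sits on C1, the one saturated carbon of the five-membered ring, and C1 also carries a hydrogen. C1 has two ring neighbours, C3 and C7. C3 is double-bonded to C2, and C7 is double-bonded to C5. C5 bears the difluoromethyl group and is bonded to C2 and C7, so it lies one ring atom away from C1 through C7 and one ring atom away from C3 through C2. The reaction as drawn is `C[Si:6](C)(C)[C@@H:1]1[CH:3]=[CH:2][C:5](C(F)F)=[CH:7]1>>C[Si:6](C)(C)[C@H:3]1[CH:1]=[CH:7][C:5](C(F)F)=[CH:2]1`. The step drawn here, read from left to right, is a [1,5]-sigmatropic shift of a silyl group around a cyclopentadiene ring. Silicon leaves C1 and attaches to C3: Si6-C3 forms and Si6-C1 breaks. In the drawn product, C3 is the saturated carbon. C3-C2 and C5-C7 each drop to a single bond, while C1-C7 and C2-C5 each rise to a double bond.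

The forecaster reasoned that silicon could bridge two ring carbons more comfortably than a hydrogen or an alkyl group could. It guessed the height of the barrier from that ease of bridging. The forecaster argued that reactant and product were electronically the same species, and that the path should be symmetric about its midpoint. The transition state would then be central with silicon bridged evenly between C1 and C3. The loss of Si6-C1 and the gain of Si6-C3 should run together. The forecaster expected a single concerted stage with no intermediate.

For the path itself, unless something else is named, an energy here is an electronic energy at B3LYP-D3(BJ)/def2-SVP in the gas phase, and a barrier is counted from the minimum at the reactant end of the path. The charges are IAO charges and the bond orders are of Wiberg's kind, in the IAO basis. On Si6-C3 and Si6-C1, the calculation finds that 49% into the stretch of the path in which the bonds change, the electronic energy at B3LYP-D3(BJ)/def2-SVP in the gas phase stands at 14.3 kcal/mol above the minimum at the reactant end of the path; Si6-C3 is 2.23 Å long (bond order 0.35), Si6-C1 is 2.21 Å long (0.38). Where does the transition state lie? The transition state lies at 52% of the stretch of the path in which the bonds change. For the climb to that saddle point, the calculation gives a 13.3 kcal/mol barrier in electronic energy above the minimum at the reactant end of the path at ωB97M-V/def2-TZVP//B3LYP-D3(BJ)/def2-SVP in the gas phase. Beside it stands a 14.4 kcal/mol barrier in electronic energy above the minimum at the reactant end of the path at B3LYP-D3(BJ)/def2-SVP in the gas phase. The blind forecast of 14.0 kcal/mol for the barrier in electronic energy above the minimum at the reactant end of the path at B3LYP-D3(BJ)/def2-SVP in the gas phase was 0.4 kcal/mol too low, which counts as a hit. The blind forecast that the transition state would be central holds: the two forming and breaking bonds have made 52% of their change in bond order at the transition state, on average: by that measure (under 40% early, over 60% late) it is central; where it lies on the way, in per cent of the stretch, is another measure.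

Do the two bonds at silicon change together or one after the other? The blind forecast that the two bonds would change together along the path holds: along the path Si6-C1 and Si6-C3 change together. Bond by bond, Si6-C1 is half changed at 49% of the stretch of the path in which the bonds change, and Si6-C3 is half changed at 52% of that stretch. As for the shape of the energy profile, the blind forecast that the path would run in one stage holds: the path runs in one stage.

Around Si6 the computed path continues: 99% into the stretch of the path in which the bonds change, the electronic energy at B3LYP-D3(BJ)/def2-SVP in the gas phase stands at 5.6 kcal/mol above the minimum at the reactant end of the path; Si6-C3 is 1.99 Å long (bond order 0.68), Si6-C1 is 2.63 Å long (0.07). At 99% of that stretch the path is not yet at its end: the energy there lies 5.7 kcal/mol above the minimum at the product end of the path. The step has a -0.1 kcal/mol reaction energy in electronic energy between the minima at the two ends of the path at B3LYP-D3(BJ)/def2-SVP in the gas phase.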